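How high is the barrier for `CCCC1=CCS(=O)(=O)C1` to lose `O=S=O` and give `C=CC(=C)CCC`, and by how much does that barrier differ between levels of theory?

The reactant `CCC[C:5]1=[CH:4][CH2:8][S:3](=O)(=O)[CH2:7]1` is a five-membered ring. A propyl chain stands on C5, and C5 carries the ring double bond to C4, which bears one hydrogen. Methylene carbons stand next to these two atoms: C7 is bonded to C5, and C8 is bonded to C4. Both methylene carbons are bonded to S3, and S3 bears two oxygens. Reading across to the products, C8-S3 breaks and C7-S3 breaks, so two bonds break and S3 departs with both its oxygens. C8-C4 rises to a double bond, C5-C7 rises to a double bond, and C4-C5 drops to a single bond. The result is the diene `CCC[C:5]([CH:4]=[CH2:8])=[CH2:7]`, with the propyl chain on C5.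

The saddle point and the minima on both sides were optimised at B3LYP-D3(BJ)/def2-SVP, and every other level here is a single point on those geometries. How high is the barrier at the level of the optimisation, what is the reaction energy, and what do the other levels give for each?

Barriers are counted from the reactant at its lowest located minimum; unless something else is named they are given in electronic energy, in the gas phase, at B3LYP-D3(BJ)/def2-SVP. The step has a barrier in electronic energy above the reactant at its lowest located minimum at B3LYP-D3(BJ)/def2-SVP in the gas phase that comes to 20.1 kcal/mol. For the whole reaction the calculation gives a reaction energy in electronic energy between the separate, relaxed molecules of the two sides at B3LYP-D3(BJ)/def2-SVP in the gas phase that comes to 10.4 kcal/mol.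

The next level keeps the name of the functional and changes the basis set. Here the step meets a barrier in electronic energy above the reactant at its lowest located minimum at B3LYP-D3(BJ)/def2-TZVP//B3LYP-D3(BJ)/def2-SVP in the gas phase that comes to 25.6 kcal/mol. The two sides of the reaction are separated by a reaction energy in electronic energy between the separate, relaxed molecules of the two sides at B3LYP-D3(BJ)/def2-TZVP//B3LYP-D3(BJ)/def2-SVP in the gas phase that comes to 14.6 kcal/mol. Going from B3LYP-D3(BJ)/def2-SVP to B3LYP-D3(BJ)/def2-TZVP//B3LYP-D3(BJ)/def2-SVP, in electronic energy in the gas phase, raises the barrier, counted from the reactant at its lowest located minimum, by 5.5 kcal/mol.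

The two remaining levels each bring another functional and another basis set. One of them assigns the step a barrier in electronic energy above the reactant at its lowest located minimum at ωB97X-D/6-311+G(d,p)//B3LYP-D3(BJ)/def2-SVP in the gas phase that comes to 30.1 kcal/mol. The same level assigns the reaction a reaction energy in electronic energy between the separate, relaxed molecules of the two sides at ωB97X-D/6-311+G(d,p)//B3LYP-D3(BJ)/def2-SVP in the gas phase that comes to 14.3 kcal/mol. Going from B3LYP-D3(BJ)/def2-SVP to ωB97X-D/6-311+G(d,p)//B3LYP-D3(BJ)/def2-SVP, in electronic energy in the gas phase, raises the barrier, counted from the reactant at its lowest located minimum, by 10.1 kcal/mol.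

The last level assigns the step a barrier in electronic energy above the reactant at its lowest located minimum at ωB97M-V/def2-TZVP//B3LYP-D3(BJ)/def2-SVP in the gas phase that comes to 34.8 kcal/mol. For the reaction it yields a reaction energy in electronic energy between the separate, relaxed molecules of the two sides at ωB97M-V/def2-TZVP//B3LYP-D3(BJ)/def2-SVP in the gas phase that comes to 19.3 kcal/mol. Going from B3LYP-D3(BJ)/def2-SVP to ωB97M-V/def2-TZVP//B3LYP-D3(BJ)/def2-SVP, in electronic energy in the gas phase, raises the barrier, counted from the reactant at its lowest located minimum, by 14.7 kcal/mol.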